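`N/[CH:4]=[C:7](\O)[C:6](O)=[O:9]`

Reading the drawing, an amino group and one hydrogen sit on C4, a hydroxyl group sits on C7, and C6 next door is the carbon of a carboxylic acid, carrying its own hydroxyl group and the doubly bonded O9: `N/[CH:4]=[C:7](\O)[C:6](O)=[O:9]>>N[CH:4]1[O:9][C:6](O)=[C:7]1O`. This step is classed by the bonds that change in it: a carbon-oxygen bond forms, a carbon-carbon single bond becomes a double bond, a carbon-carbon double bond becomes a single bond and a carbon-oxygen double bond becomes a single bond; the other members are steps that start from one molecule, taken from a public data set and computed anew, that share this pattern. Of a structure only the changing bonds, and which of them have an atom in common, decide on membership; 9 non-hydrogen atoms is the largest member's size. The starting material is one open chain of three carbons, C4, C7 and C6, with a double bond between C4 and C7 and a single bond between C7 and C6. The acid's doubly bonded oxygen O9 lies at one end of that chain and C4 lies at the other, and the step links these two atoms. C4-O9 is the new bond. C7-C4 drops to a single bond, C6-C7 rises to a double bond, and C6-O9 drops to a single bond. The product is a four-membered ring of three carbons and one oxygen. C4 is now a saturated ring carbon with the amino group and O9 on it, O9 is an ether oxygen between C4 and C6, and each end of the new double bond carries a hydroxyl group. Geometries from B3LYP-D3(BJ)/def2-SVP; on them electronic energies in the gas phase, barriers from the minimum at the reactant end of the path. The barrier of this step: 55.3 kcal/mol at B3LYP/def2-SVP; 55.6 kcal/mol at B3LYP-D3(BJ)/def2-SVP; the move, +0.3 kcal/mol. That move has a median of +0.3 kcal/mol in its class (123 steps computed alike) and runs from -0.2 kcal/mol to +0.7 kcal/mol in eight of ten: this step lies inside that span. The class's median move is small, +0.3 kcal/mol, so it is the allowance that counts; what carries over to a next step computed alike is the barrier at B3LYP/def2-SVP plus the class's median, with an allowance of 0.5 kcal/mol, as an estimate of the barrier at B3LYP-D3(BJ)/def2-SVP: eight of ten or more of the counted steps lay inside. Taken as it is, this step's barrier at B3LYP/def2-SVP misses the one at B3LYP-D3(BJ)/def2-SVP by 0.3 kcal/mol; adding the median gives 55.6 kcal/mol and leaves 0.0 kcal/mol: within the allowance. This step belongs to the 123 steps counted.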